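Student: What happens to the ring in this reaction, bond by bond: `N#CC[C@H:8]1[CH:9]=[CH:5][CH2:6][S@:3](=O)[O:4]1>>N#CC/[CH:8]=[CH:9]\[CH:5]=[CH2:6].O=[S:3]=[O:4]`?

Tutor: Let us read the drawing with care. Going round the ring of `N#CC[C@H:8]1[CH:9]=[CH:5][CH2:6][S@:3](=O)[O:4]1`, you meet C8, C9, C5, C6, S3 and O4, and O4 closes back onto C8, six ring atoms in all. C8 carries one hydrogen and a side chain, a methylene group that ends in the cyano group. C9 and C5 share the ring's double bond. C6 is a methylene group bonded to S3, and S3 carries one other oxygen outside the ring. Each of the two carbons bonded to a ring heteroatom stands next to the double bond: C8 beside C9, C6 beside C5.

On the right of the arrow stand `[CH2:6]=[CH:5]/[CH:9]=[CH:8]\CC#N` and `O=[S:3]=[O:4]`. So C6-S3 breaks and C8-O4 breaks, two bonds in all, and S3, O4 and the outer oxygen leave as one molecule. The four carbons C8, C9, C5 and C6 stay as a chain. On that chain, C9-C8 rises to a double bond, C6-C5 rises to a double bond, and C5-C9 drops to a single bond. O4-S3 gains double-bond character. The side chain with its cyano group is drawn alike on both sides.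

As drawn, from left to right, this step is a retro-hetero-Diels-Alder loss of sulfur dioxide from a sultine to a diene.

Now we can walk along the path, and two conventions come in here. For the energies, barriers are counted from the minimum at the reactant end of the path; unless something else is named they are given in electronic energy, in the gas phase, at B3LYP-D3(BJ)/def2-SVP. The path computed for this step runs through the endo saddle point. For the bonds, the bond orders are of Wiberg's kind, in the IAO basis.

Look at the two bonds that break, C6-S3 and C8-O4. At 2% of the stretch of the path in which the bonds change the electronic energy at B3LYP-D3(BJ)/def2-SVP in the gas phase is 6.1 kcal/mol above the minimum at the reactant end of the path, with C6-S3 at 1.91 Å (bond order 0.78), C8-O4 at 1.45 Å (0.91).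

Where does the transition state lie along that stretch? The transition state comes at 48% of the stretch of the path in which the bonds change. For this transition state the computed path has a 26.1 kcal/mol barrier in electronic energy above the minimum at the reactant end of the path at B3LYP-D3(BJ)/def2-SVP in the gas phase. Right beside it stands a 32.0 kcal/mol barrier in electronic energy above the minimum at the reactant end of the path at ωB97M-V/def2-TZVP//B3LYP-D3(BJ)/def2-SVP in the gas phase.

How far have the two breaking bonds changed by then? The two breaking bonds have made 58% of their change in bond order at the transition state, on average: by that measure (under 40% early, over 60% late) it is central; where it lies on the way, in per cent of the stretch, is another measure.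

And do C8-O4 and C6-S3 change together, or one after the other? Along the path C8-O4 and C6-S3 change together. C6-S3 reaches half of its change at 43% of the stretch of the path in which the bonds change, and C8-O4 reaches half of its change at 43% of that stretch. The path runs in one stage.

Turn again to C6 and S3, and to C8 and O4. At 75% of the stretch of the path in which the bonds change the electronic energy at B3LYP-D3(BJ)/def2-SVP in the gas phase is 20.8 kcal/mol above the minimum at the reactant end of the path, with C6-S3 at 2.56 Å (bond order 0.16), C8-O4 at 2.34 Å (0.11). The point at 75% of that stretch is not the path's end: its energy stands 9.8 kcal/mol above the minimum at the product end of the path. The calculation gives a reaction energy in electronic energy between the minima at the two ends of the path at B3LYP-D3(BJ)/def2-SVP in the gas phase that comes to 11.0 kcal/mol.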